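`[CH:9]#[N+:5][NH-:8].CC(=O)N[C:1](C)=[CH2:3]>>CC(=O)N[C@:1]1(C)[CH:9]=[N:5][NH:8][CH2:3]1`

`[CH:9]#[N+:5][NH-:8].CC[C:1](C)=[CH2:3]>>CC[C@:1]1(C)[CH:9]=[N:5][NH:8][CH2:3]1`

One class holds both reactions shown: taken from left to right as drawn, either one is a 1,3-dipolar cycloaddition of a nitrile imine to an alkene.

One change separates the two structures: the acetamido member has an acetamido group on C1 where the ethyl member has an ethyl group. On the left-hand side of each reaction stand two molecules. One is the nitrile imine, the same in both members: C9 carries a hydrogen and a triple bond to N5, N5 bears the formal plus charge, and N8, with its hydrogen, bears the formal minus charge. The other is the alkene, with a double bond C1-C3, where C3 is a methylene end and C1 holds a methyl group and the changed group. On the right-hand side stands one molecule, a ring of five atoms, in the order C1, C9, N5, N8, C3, with no formal charges left. Two bonds form in both members, C9-C1 and N8-C3. C9-N5 drops to a double bond, and C1-C3 drops to a single bond. In the acetamido member the group is joined to C1 through its nitrogen, in the ethyl member through its methylene carbon. On both sides of both reactions the group sits directly on C1, an atom whose bonds change; on the right-hand side C1 is the ring carbon bonded to C9 and C3.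

Reaction energies are ranked with their signs, the more negative being the lower, and not ranked at 1.0 kcal/mol or less apart; right-hand side less left-hand side, taken between the separate, relaxed molecules of the two sides: that is either member's reaction energy; reactants and products keep the structures optimised at B3LYP-D3(BJ)/def2-SVP, where their harmonic frequencies are computed as well; only the kind of energy changes; level and medium stay B3LYP-D3(BJ)/def2-SVP and the gas phase; in the free energies the temperature is 298.15 K and each molecule is an ideal gas at 1 atm; both reactions join two molecules into one; the entropy lost with the free motion of two molecules enters only the free energy, with a plus sign.

In electronic energy the acetamido member shows a reaction energy of -58.2 kcal/mol, the ethyl member one of -60.4 kcal/mol; the difference comes to 2.2 kcal/mol, and the lower value belongs to the ethyl member.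

The acetamido member's reaction energy in free energy amounts to -38.5 kcal/mol, the ethyl member's to -41.4 kcal/mol: the ethyl member is lower in reaction energy by 2.9 kcal/mol.

The difference, the ethyl member's reaction energy less the acetamido member's, is what a formal exchange would cost or give: the ethyl member's reaction forwards together with the acetamido member's backwards.

From electronic energy to free energy, +19.7 kcal/mol is the shift of the acetamido member's reaction energy and +19.0 kcal/mol that of the ethyl member's; that takes the difference from -2.2 kcal/mol to -2.9 kcal/mol: a change of 0.7 kcal/mol.

For 178 counted pairs from 213 reactions of the class, the median shift of a reaction energy is 19.4 kcal/mol in size, the median change of a difference 0.4 kcal/mol; eight in ten differences change by 0.8 kcal/mol or less; ranking is possible in electronic energy for 123 pairs: in free energy the ranking comes out the same in 113, opposite in none, too close to call in 10; the pairs counted for the class include this pair.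

If a pair is a new one of this class, the difference in electronic energy serves as the estimate in free energy, to within 0.8 kcal/mol eight times out of ten; of the 123 ranked pairs the ranking survives in 113; a difference changes by 0.4 kcal/mol in the median, a reaction energy on its own shifts by 19.4 kcal/mol: at least twice as much; the accuracy of the harmonic treatment is not what these counts test.

This pair's own difference changes by 0.7 kcal/mol between the two settings, within the rule's 0.8 kcal/mol; in electronic energy as in free energy, the lower reaction energy belongs to the ethyl member.

How often such an estimate holds was counted on some computed cases of the class; for further cases it may hold less often.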